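`C[c:6]1[n:9][n:11][cH:10][n:5][n:2]1.CO/[CH:4]=[CH:7]/C#N>>CO[C@H:4]1[C@H:10]2[N:11]=[N:9][C@:6](C)([N:2]=[N:5]2)[C@@H:7]1C#N`

`C[c:6]1[n:9][n:11][cH:10][n:5][n:2]1.N#C/[CH:7]=[CH:4]/C(F)(F)F>>C[C@:6]12[N:9]=[N:11][C@H:10]([N:5]=[N:2]1)[C@@H:4](C(F)(F)F)[C@@H:7]2C#N`

Each of the two reactions drawn here, read from left to right, is a Diels-Alder reaction of an azine with an alkene or allene.

In the methoxy member and the trifluoromethyl member alike, the azine is the same molecule: a methyl-bearing tetrazine, a six-membered ring of four nitrogen atoms and two carbon atoms. Its carbon C6 carries the methyl group and its carbon C10 a hydrogen; N2 and N9 are the ring neighbours of C6, N5 and N11 those of C10. The partner in each case is an alkene with the double bond C7-C4, and C7 carries a cyano group and a hydrogen in both. Two bonds form, C6-C7 and C10-C4, so that the alkene spans the ring from C6 to C10. No bond is drawn as breaking. C7-C4 drops to a single bond, N2-N5 and N9-N11 each rise to a double bond, and C6-N2, C6-N9, N5-C10 and N11-C10 each drop to a single bond. The one group that is changed sits on C4, an atom that gains a bond: the methoxy member has a methoxy group there, attached through its oxygen, and the trifluoromethyl member has a trifluoromethyl group, attached through its carbon. C4 is the direct neighbour of C7. The product in each member is a bicycle with C6 and C10 as bridgeheads, linked by three two-atom bridges; all four nitrogen atoms remain in it, and the methyl group stays on C6.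

Both levels use one set of geometries, optimised at B3LYP-D3(BJ)/def2-SVP; for either member a barrier is the height above the separated molecules; two barriers that lie 1.0 kcal/mol or less apart count as too close to call; the numbers compared are electronic energies in the gas phase.

At B3LYP/def2-SVP the calculation gives 29.0 kcal/mol for the methoxy member and 24.5 kcal/mol for the trifluoromethyl member: the two lie 4.5 kcal/mol apart, and the trifluoromethyl member has the lower barrier.

The methoxy member comes to a barrier of 18.3 kcal/mol at B3LYP-D3(BJ)/def2-SVP, the trifluoromethyl member to one of 13.5 kcal/mol; the gap is 4.8 kcal/mol, and the lower barrier is the trifluoromethyl member's.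

The change from B3LYP/def2-SVP to B3LYP-D3(BJ)/def2-SVP moves the methoxy member's barrier by -10.7 kcal/mol and the trifluoromethyl member's by -11.0 kcal/mol; the gap between the two, counted as the trifluoromethyl member's barrier less the methoxy member's, changes from -4.5 kcal/mol to -4.8 kcal/mol, by 0.3 kcal/mol.

Taking the counted pairs of the class together, 321 pairs of 281 reactions, the same change of level moves a barrier by 10.9 kcal/mol in the median and a pair's gap by 0.9 kcal/mol, sizes without sign; eight of ten gaps move by 2.0 kcal/mol or less; taken over the 212 pairs whose gap is called at B3LYP/def2-SVP: the same order at B3LYP-D3(BJ)/def2-SVP in 145, the other order in 3, too close to call in 64; this pair is among those counted.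

For a further pair of this class, carry the gap over from B3LYP/def2-SVP to B3LYP-D3(BJ)/def2-SVP unchanged and allow 2.0 kcal/mol, which covers eight cases of ten; the barriers themselves move at least twice as far: 10.9 kcal/mol in the median against 0.9 kcal/mol; what is counted is what the change of level does to a pair's gap, not the error of either level.

For this pair the gap's move is 0.3 kcal/mol: within the 2.0 kcal/mol that covers eight cases of ten; the trifluoromethyl member has the lower barrier at B3LYP/def2-SVP and at B3LYP-D3(BJ)/def2-SVP alike: the order holds.

How often such an estimate holds was counted on some computed cases of the class; for further cases it may hold less often.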